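The forecaster thought of a three-atom unit adding across a triple bond. What has to be fixed before anything else is who is who: partner A is `[CH2:7]=[N+:2]([O-:4])c1ccccc1`, which bears N2, O4 and C7, and partner B is `[CH:6]#[C:8]OC`, which bears C6 and C8. As drawn, C7, N2 and O4 lie in a row in one molecule, with a phenyl group on N2, and C6 and C8 are the two carbons of a triple bond, with a methoxy group on C8 and a hydrogen on C6. In the product `CO[C:8]1=[CH:6][CH2:7][N:2](c2ccccc2)[O:4]1` a ring of five atoms has closed. C7-C6 forms, O4-C8 forms, C7-N2 drops to a single bond, and the triple bond between C6 and C8 is drawn double in the ring.

The forecaster reasoned that the methoxy group would push electron density onto the terminal carbon C6. It reasoned that the phenyl group would leave C7 as the electrophilic end of the three-atom unit. From this pairing one would expect C6 to reach for C7 at a closer distance, and the oxygen was expected to stand further from the methoxy-bearing carbon C8. For the barrier, the forecaster argued that bending the triple bond and disturbing the conjugated three-atom unit should cost energy, but that the match of polarity between C6 and C7 should take some of it back. The forecaster concluded that the forming bonds would still be long and the fragments close to their free shapes, so that the transition state should lie early.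

What has to be known to begin with is whether there is one true saddle point and how the bonds change along the path through it. The optimised structure has a single imaginary frequency of 391i cm-1, and along the path the bonds change in one stage. How far apart are the two carbons there? The saddle point shows C7-C6 measuring 2.21 Å at the transition state. On this distance, the forecast of 2.15 Å for C7-C6 was 0.06 Å too short, which counts as a hit. And the oxygen end? There the geometry has O4-C8 measuring 2.31 Å. The forecast of 2.40 Å for O4-C8 was 0.09 Å too long, which counts as a hit.

A distance alone does not tell how much bond there is, and that needs a definition: charges are IAO charges and bond orders are Wiberg bond orders in the IAO basis, at B3LYP-D3(BJ)/def2-SVP. By that count C7-C6 has covered 31% of the way to its product bond order at the transition state, and O4-C8 has covered 20% of the way to its product bond order. Averaged, the two forming bonds have made 25% of their change in bond order on average. As to where on the path the saddle point lies, the blind forecast that the transition state would be early holds: the transition state is early.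

What remains is the height, and a height means nothing until its convention is named: energies are given in electronic energy at PBE0-D3(BJ)/def2-TZVP//B3LYP-D3(BJ)/def2-SVP in the gas phase, unless something else is named, and a barrier is counted from the complex of the two partners. How much does the functional or the basis matter on fixed geometries? The answer is that keeping the structures of the saddle point and of the minima on both sides as B3LYP-D3(BJ)/def2-SVP gave them, the barrier in electronic energy above the complex of the two partners in the gas phase is 11.1 kcal/mol at B3LYP-D3(BJ)/def2-SVP, 10.3 kcal/mol at B3LYP-D3(BJ)/6-31G(d), 9.6 kcal/mol at PBE0-D3(BJ)/def2-SVP, 15.6 kcal/mol at ωB97X-D/def2-TZVP and 11.2 kcal/mol at PBE0-D3(BJ)/def2-TZVP. The end of the path comes with a reaction energy of -59.0 kcal/mol in electronic energy between the minima at the two ends of the path at PBE0-D3(BJ)/def2-TZVP//B3LYP-D3(BJ)/def2-SVP in the gas phase. The climb itself comes out as a barrier of 11.2 kcal/mol in electronic energy above the complex of the two partners at PBE0-D3(BJ)/def2-TZVP//B3LYP-D3(BJ)/def2-SVP in the gas phase. For the height, the blind forecast of 16.0 kcal/mol for the barrier in electronic energy above the complex of the two partners at PBE0-D3(BJ)/def2-TZVP//B3LYP-D3(BJ)/def2-SVP in the gas phase was 4.8 kcal/mol too high.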